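The step `C[S:2]CCCC#N.C[C:5](=[O:7])[O:4][OH:3]>>C[S@@:2](CCCC#N)=[O:3].C[C:5]([OH:7])=[O:4]` calls for two new bonds, S2-O3 and H3-O7, and for the loss of two old ones, O3-H3 and O3-O4. On the left, S2 carries a methyl group and a chain of three methylene units that ends in a cyano group; all of these stay as drawn. In the peracid, the atoms run in a line from H3 through O3 and O4 to C5, and C5 also bears a methyl group and the doubly bonded O7. On the right, O3 stands doubly bonded on S2, and O7 carries the former H3. In the drawing, C5-O7 drops to a single bond and O4-C5 rises to a double bond, which leaves the acid `CC(=O)O` beside `C[S@](=O)CCCC#N`. As drawn, from left to right, this step is an oxidation of a sulfide or thiophene at sulfur by a peracid. The barrier is computed for the neutral sulfide and the neutral peracid in the gas phase, so it gives no rate, and this step alone does not show how a sulfide compares with its sulfoxide.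

The saddle point and the minima on both sides were optimised at B3LYP-D3(BJ)/def2-SVP, and every further level in this paragraph is a single point on those geometries. How high is the barrier to this oxygen transfer at the geometry's own level? What does the reaction energy come to there? And what numbers do the other levels give for this one saddle point and these minima? The level is B3LYP-D3(BJ)/def2-SVP in the gas phase, the energies are given in electronic energy and a barrier is counted from the separated molecules, unless something else is named. The transfer of O3 to S2 meets a 3.1 kcal/mol barrier at B3LYP-D3(BJ)/def2-SVP in the gas phase, in electronic energy, above the separated molecules. The step as drawn comes with a reaction energy of -30.7 kcal/mol at B3LYP-D3(BJ)/def2-SVP in the gas phase, in electronic energy, between the separate, relaxed molecules of the two sides.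

Next, the transfer meets a 7.9 kcal/mol barrier at B3LYP/def2-SVP//B3LYP-D3(BJ)/def2-SVP in the gas phase, in electronic energy, above the separated molecules. For the step as drawn, the calculation then has a reaction energy of -29.5 kcal/mol at B3LYP/def2-SVP//B3LYP-D3(BJ)/def2-SVP in the gas phase, in electronic energy, between the separate, relaxed molecules of the two sides. At B3LYP-D3(BJ)/def2-SVP, in electronic energy, the D3(BJ) dispersion term lowers the barrier, counted from the separated molecules, by 4.8 kcal/mol.

The remaining level replaces both the functional and the basis set. There the transfer of O3 to S2 meets an 8.8 kcal/mol barrier at PBE0-D3(BJ)/def2-TZVP//B3LYP-D3(BJ)/def2-SVP in the gas phase, in electronic energy, above the separated molecules. The step as drawn there carries a reaction energy of -44.1 kcal/mol at PBE0-D3(BJ)/def2-TZVP//B3LYP-D3(BJ)/def2-SVP in the gas phase, in electronic energy, between the separate, relaxed molecules of the two sides. Against the geometry's own level, from B3LYP-D3(BJ)/def2-SVP to PBE0-D3(BJ)/def2-TZVP//B3LYP-D3(BJ)/def2-SVP the barrier, counted from the separated molecules, rises by 5.7 kcal/mol; both barriers are in electronic energy in the gas phase.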